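I start where the forecaster started. It saw the structures, the bonds that change and the question asked. It saw no number from the calculation. I look at the same drawing: `CC(C)[C:8]#[N+:4][O-:3].OC[C:1]#[CH:2]>>CC(C)[c:8]1[n:4][o:3][cH:2][c:1]1CO`. As drawn, from left to right, this step is a 1,3-dipolar cycloaddition of a nitrile oxide to an alkyne. Partner A is `CC(C)[C:8]#[N+:4][O-:3]`, which bears O3, N4 and C8, and partner B is `[CH:2]#[C:1]CO`, which bears C1 and C2.

I read the drawing. C8 carries the isopropyl group and is bonded to N4. N4 is bonded to O3, and O3 carries the formal negative charge. C1 carries the hydroxymethyl group. C2 is the terminal carbon and carries a hydrogen. Two bonds form, C8-C1 and O3-C2. In the product, C8, N4, O3, C2 and C1 make a ring of five atoms. That much is fixed.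

Now the forecaster's line, one step at a time. The forecaster judged the nitrile oxide a reactive dipole and the alkyne a modest dipolarophile. It reasoned that the isopropyl group on C8 would donate mildly and push the barrier up a little. It assumed that the hydroxymethyl group would be nearly neutral electronically. It argued that the alkyne would have to bend out of line, and that this would add to the barrier. The forecaster inferred a figure for the barrier from those points.

Then the forecaster turned to the saddle point. Both forming bonds should be long there. The forecaster mistook C8 for the better nucleophilic end toward C1, though in a nitrile oxide the nucleophilic end is the oxygen, and reasoned that C8-C1 would be slightly the shorter bond. O3-C2 was thought to trail it slightly. The forecaster expected an early transition state, with reactant bonding largely intact and a small share of the reaction energy released.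

Now to the calculation. I take the whole step, then the height, then the lengths, then the bonds. Unless something else is named, an energy here is an electronic energy with zero-point energy at ωB97M-V/def2-TZVP on geometries from B3LYP-D3(BJ)/def2-SVP in the gas phase and a barrier is counted from the separated molecules. The path has a single stage. The saddle point carries a single imaginary frequency of 435i cm-1. Across the step I find a -78.9 kcal/mol reaction energy in electronic energy with zero-point energy between the separate, relaxed molecules of the two sides at ωB97M-V/def2-TZVP//B3LYP-D3(BJ)/def2-SVP in the gas phase.

Next, the climb. I split it into its parts. The 17.0 kcal/mol of electronic energy to distort partner A, the 7.4 kcal/mol of electronic energy to distort partner B and the electronic interaction energy of -16.5 kcal/mol between them add up to the barrier of 7.9 kcal/mol in electronic energy above the separated molecules at B3LYP-D3(BJ)/def2-SVP in the gas phase. Now I vary the method. With the saddle point and the minima on both sides kept as optimised at B3LYP-D3(BJ)/def2-SVP, the barrier in electronic energy with zero-point energy above the separated molecules in the gas phase comes to 9.0 kcal/mol at B3LYP-D3(BJ)/def2-SVP, 14.6 kcal/mol at B3LYP/6-31G(d), 15.6 kcal/mol at M06-2X/6-311+G(d,p), 12.9 kcal/mol at PBE0-D3(BJ)/def2-TZVP and 14.6 kcal/mol at ωB97M-V/def2-TZVP. The blind forecast of 14.0 kcal/mol for the barrier in electronic energy with zero-point energy above the separated molecules at ωB97M-V/def2-TZVP//B3LYP-D3(BJ)/def2-SVP in the gas phase proved 0.6 kcal/mol too low, which counts as a hit.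

Now the geometry of the saddle point. The optimised structure has C8-C1 measuring 2.24 Å at the transition state. The forecast of 2.22 Å for C8-C1 proved 0.02 Å too short, which counts as a hit. I turn to the other forming bond, and the calculation has O3-C2 measuring 2.28 Å. The forecast of 2.32 Å for O3-C2 proved 0.04 Å too long, which counts as a hit. On the product side I find C8-C1 measuring 1.44 Å at the product end of the path and O3-C2 measuring 1.34 Å.

For the bonds themselves I need a scale. The bond orders are of Wiberg's kind, in the IAO basis and the charges are IAO charges, at B3LYP-D3(BJ)/def2-SVP. Does charge pass between the partners? The saddle point has a net charge of 0.01 e on partner A at the transition state and a net charge of -0.01 e on partner B at the transition state. How far have the bonds come? The forming pair shows C8-C1 with a bond order of 0.26 at the transition state and O3-C2 with a bond order of 0.22. Inside the partners I see N4-O3 with a bond order of 1.40, C8-N4 with a bond order of 2.14 and C1-C2 with a bond order of 2.59. I put the progress beside that. C8-C1 has made 22% of its change in bond order, and O3-C2 has made 19% of its change in bond order. On average the two forming bonds stand at 20% of their change in bond order. The blind forecast that the transition state would be early holds: the transition state is early.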